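`CC(C)O/[CH:7]=[CH:8]\[CH2:1][O:5][C:2]#[N:9]>>CC(C)O[C@@H:7]([CH:8]=[CH2:1])[N:9]=[C:2]=[O:5]`

`CC/[CH:7]=[CH:8]\[CH2:1][O:5][C:2]#[N:9]>>CC[C@H:7]([CH:8]=[CH2:1])[N:9]=[C:2]=[O:5]`

As drawn, from left to right, either reaction is a [3,3]-sigmatropic rearrangement of an allylic cyanate or thiocyanate to an isocyanate or isothiocyanate.

In the isopropoxy member and the ethyl member alike, the same six-atom chain carries the change: C7 is double-bonded to C8, C8 is joined to the methylene carbon C1, C1 to the oxygen O5, O5 to the cyano carbon C2, and C2 is triple-bonded to N9. Each reactant is an open-chain allylic cyanate with one hydrogen on C7 and one on C8. The bond N9-C7 forms and the bond O5-C1 breaks in the same step, and the reacting atoms form a ring of six atoms at the transition state. C1-C8 rises to a double bond, C8-C7 drops to a single bond, C2-O5 rises to a double bond, and the triple bond N9-C2 becomes a double bond. The one group that is changed sits on C7, an atom that gains a bond: the isopropoxy member has an isopropoxy group there, joined through its oxygen, and the ethyl member has an ethyl group, joined through its methylene carbon. Each product is an isocyanate in which C7 holds a hydrogen, the changed group, the nitrogen N9 and a vinyl group made of C8 and C1.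

The barriers are given in electronic energy, in the gas phase; no lower barrier is named where the two lie within 1.0 kcal/mol; each structure is the one optimised at B3LYP-D3(BJ)/def2-SVP, whatever the level of its energy; either member's barrier starts from the reactant at its lowest located minimum. At M06-2X/def2-TZVP the calculation gives 15.5 kcal/mol for the isopropoxy member and 21.6 kcal/mol for the ethyl member; the gap is 6.1 kcal/mol, and the lower barrier is the isopropoxy member's. At ωB97M-V/def2-TZVP one finds a barrier of 13.1 kcal/mol for the isopropoxy member and of 19.1 kcal/mol for the ethyl member, a gap of 6.0 kcal/mol with the isopropoxy member as the lower. The isopropoxy member's barrier moves by -2.4 kcal/mol from M06-2X/def2-TZVP to ωB97M-V/def2-TZVP, the ethyl member's by -2.5 kcal/mol; the ethyl member's barrier less the isopropoxy member's makes a gap of +6.1 kcal/mol before the change and of +6.0 kcal/mol after, a move of 0.1 kcal/mol. For the 206 pairs counted in this class, which 148 reactions make up, 2.4 kcal/mol is the median size of a barrier's move and 0.2 kcal/mol that of a gap's; eight of ten gaps move by 0.3 kcal/mol or less; counted over the 139 pairs whose gap is called at M06-2X/def2-TZVP: the same order at ωB97M-V/def2-TZVP in 134, the other order in none, too close to call in 5; this pair is among those counted. With a further pair of the class in view, the estimate of the gap at ωB97M-V/def2-TZVP is the gap at M06-2X/def2-TZVP, to within 0.3 kcal/mol in eight cases of ten; the barriers themselves move at least twice as far: 2.4 kcal/mol in the median against 0.2 kcal/mol; how true either level is lies outside these numbers. The gap of this pair moves by 0.1 kcal/mol, which lies within the 0.3 kcal/mol that covers eight cases of ten; the isopropoxy member has the lower barrier at M06-2X/def2-TZVP and at ωB97M-V/def2-TZVP alike: the order holds.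

How often such an estimate holds was counted on some computed cases of the class; for further cases it may hold less often.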